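How close can someone come to the barrier and the transition state of this step from the drawn structures alone?

Let us begin with what the forecaster could see, and what it could not. The forecaster saw the structures, the bonds that change, the level and the medium. It saw no number of the calculation. You can look at the same drawing: `CCC[NH2+:6][BH3-:3].C[C:4](C(F)F)=[O:5]>>CCC[NH:6][BH2:3].C[C@H:4](C(F)F)[OH:5]`. The step drawn here, read from left to right, is a transfer of two hydrogens from an amine borane to a carbonyl group. Partner A is `[BH3-:3][NH2+:6]CCC`, which bears B3, N6, H6 and H3, and partner B is `C[C:4](=[O:5])C(F)F`, which bears C4 and O5.

Go through the drawing atom by atom, as anyone can with a pencil. N6 carries the propyl chain, H6 and one further hydrogen, and it is joined to B3, which carries H3 and two further hydrogens. N6 bears a formal plus charge and B3 a formal minus charge. C4 carries a methyl group and a difluoromethyl group, and it is doubly bonded to O5. H6-N6 and B3-H3 break, H6-O5 and H3-C4 form, and C4-O5 drops to a single bond. H6 thus passes from N6 to O5, and H3 passes from B3 to C4.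

Now follow the reasoning made from that drawing. From these structures the forecaster reasoned that H3 would move as a hydride while H6 would move as a proton. It thought that the hydride transfer would carry the electronic reorganisation. It reasoned that the proton would trail because O5 would become a good proton acceptor only once negative charge had built up there. The forecaster argued that the difluoromethyl group should make C4 more electrophilic and should lower the barrier relative to a simple dialkyl ketone. It thought that the same group would also make O5 a poorer base. The forecaster thought that the propyl chain on N6 would be a mild help. It reasoned that the new bonds to C4 and O5 would be stronger than the old bonds to B3 and N6. It expected the boron-nitrogen bond to gain double-bond character. The forecaster judged that the step should be clearly downhill. It concluded that the transition state should be central, with the hydride well under way. The forecaster expected the proton to sit largely on N6 at that point. It guessed a figure for the barrier from the complex of the two partners. It guessed a length for H3-C4 and a length for H6-N6 to go with all this.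

Turning to the calculation, the level is ωB97M-V/def2-TZVP//B3LYP-D3(BJ)/def2-SVP in the gas phase, the energies are given in free energy (harmonic, 1 M) and a barrier is counted from the complex of the two partners, unless something else is named. One saddle point links the two ends of the path, with a single imaginary frequency of 478i cm-1. How high does it stand? Level after level on the same structures (the saddle point and the minima on both sides, from B3LYP-D3(BJ)/def2-SVP), the barrier in free energy (harmonic, 1 M) above the complex of the two partners in the gas phase reads 8.4 kcal/mol at B3LYP-D3(BJ)/def2-SVP, 12.3 kcal/mol at B3LYP/6-31G(d), 9.3 kcal/mol at B3LYP-D3(BJ)/def2-TZVP, 11.3 kcal/mol at ωB97X-D/def2-TZVP and 11.8 kcal/mol at ωB97M-V/def2-TZVP. The blind forecast of 20.0 kcal/mol for the barrier in free energy (harmonic, 1 M) above the complex of the two partners at ωB97M-V/def2-TZVP//B3LYP-D3(BJ)/def2-SVP in the gas phase came out 8.2 kcal/mol too high. For the whole step the calculation has a reaction energy that comes to -19.1 kcal/mol between the minima at the two ends of the path, in free energy (harmonic, 1 M) at ωB97M-V/def2-TZVP//B3LYP-D3(BJ)/def2-SVP in the gas phase.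

Now the two partners at the saddle point. The electronic distortion energy of partner A at B3LYP-D3(BJ)/def2-SVP in the gas phase, 18.0 kcal/mol, and that of partner B, 17.7 kcal/mol, are about the same. Against this cost stands an electronic interaction energy of -40.2 kcal/mol between the two distorted partners at the transition state at B3LYP-D3(BJ)/def2-SVP in the gas phase. Among the frontier orbitals, the gap from the HOMO of partner A to the LUMO of partner B at B3LYP-D3(BJ)/def2-SVP, 5.9 eV, is smaller than the gap from the HOMO of partner B to the LUMO of partner A at B3LYP-D3(BJ)/def2-SVP, 7.9 eV.

Next the geometry, one bond at a time, starting at the carbon that receives H3. The optimised saddle point has H3-C4 measuring 1.36 Å at the transition state, and the bond ends with H3-C4 measuring 1.11 Å at the product end of the path. The blind forecast of 1.50 Å for H3-C4 at the transition state came out 0.14 Å too long. Then comes the bond that H6 leaves. The path opens with H6-N6 measuring 1.03 Å at the reactant end of the path and reaches H6-N6 measuring 1.12 Å at the transition state. The forecast of 1.18 Å for H6-N6 came out 0.06 Å too long, which counts as a hit. Two bonds remain to look at. The computed saddle point has H6-O5 measuring 1.42 Å, and the path closes with H6-O5 measuring 0.97 Å at the product end of the path. The boron end opens with B3-H3 measuring 1.23 Å at the reactant end of the path and comes to B3-H3 measuring 1.38 Å at the transition state.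

For the remaining questions, by bond order is meant the Wiberg bond order in the IAO basis, by charge the IAO charge, at B3LYP-D3(BJ)/def2-SVP. Between the partners, partner A has given up 0.32 e of charge at the transition state, and partner B has taken up 0.32 e of charge at the transition state. At boron the path runs from B3 with a charge of -0.35 e at the reactant end of the path to B3 with a charge of -0.15 e at the transition state. The migrating hydrogen on boron runs from H3 with a charge of -0.06 e at the reactant end of the path to H3 with a charge of 0.04 e at the transition state.

How far has each bond come? H3-C4 has covered 46% of the way to its product bond order, and B3-H3 has covered 49% of the way to its product bond order. On the side of the other hydrogen, H6-O5 has covered 27% of the way to its product bond order, and H6-N6 has covered 26% of the way to its product bond order. The four bonds come with a synchronicity of 0.81 at the transition state. Along the path the bonds change in one stage. On average the four forming and breaking bonds stand at 37% of their change in bond order at the transition state. The blind forecast that the transition state would be central does not hold: the saddle point is early.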